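Bonds to break and make in `N#C[C:11]1=[C:4](C#N)[C@@:1]2(c3cccnc3)[CH:2]=[CH:5][C@@H:10]1[CH2:8][CH2:3]2>>N#C[c:11]1[c:4](C#N)[c:1](-c2cccnc2)[cH:2][cH:5][cH:10]1.[CH2:8]=[CH2:3]`: C1-C3 and C10-C8 break, and every other bond that changes joins atoms already bonded in the reactant. The step drawn here, read from left to right, is a retro-Diels-Alder loss of an alkene from a bicyclooctadiene to an arene. The reactant is a bicyclic cage with C1 and C10 as its two bridgeheads. Three bridges run between them: C2 and C5, joined by a double bond; C4 and C11, joined by a double bond; and C3 and C8, a saturated pair of methylene carbons. C1 is bonded to C2, C3 and C4, and C10 to C5, C8 and C11. C1 is quaternary: its fourth bond goes to a pyridine ring, joined through a ring carbon two bonds from the ring nitrogen. C10 carries a hydrogen as its fourth substituent. C4 and C11 each carry a cyano group, and C2 and C5 each carry a hydrogen. The pyridine ring and both cyano groups stay outside the changing bonds. Losing C1-C3 and C10-C8 releases C3 and C8 as a separate molecule, ethene, and C8-C3 rises to a double bond. C1, C2, C5, C10, C11 and C4 now form a benzene ring. C1-C4, C1-C2, C11-C10 and C10-C5, single in the reactant, and C4-C11 and C5-C2, double in the reactant, are all ring bonds of this arene. On that ring C1 bears the pyridine ring, C4 and C11 bear the cyano groups on adjacent carbons, and C2, C5 and C10 bear one hydrogen each. Gas phase, electronic energies, barriers from the reactant at its lowest located minimum; the geometries come from B3LYP-D3(BJ)/def2-SVP. 31.5 kcal/mol at M06-2X/def2-TZVP, 34.9 kcal/mol at ωB97M-V/def2-TZVP: this step's barrier moves by +3.4 kcal/mol between the two. In its class, 112 steps computed alike, the same change comes to +3.2 kcal/mol in the median and to between +2.9 kcal/mol and +3.5 kcal/mol in eight of ten: this step lies inside that span. In eight of ten or more of these steps the class's median, added to the barrier at M06-2X/def2-TZVP, gave the barrier at ωB97M-V/def2-TZVP to within 0.3 kcal/mol: on a next step of the class computed alike allow for that much. On this step itself 31.5 kcal/mol with the median added gives 34.7 kcal/mol, 0.2 kcal/mol from the 34.9 kcal/mol at ωB97M-V/def2-TZVP: within that allowance; without the median added the miss is 3.4 kcal/mol; this step is one of the 112 steps counted.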